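The question is which bonds change in this step, `COC(=O)C[n:1]1[n:5][n:6][c:9](C(=O)OC)[n:7]1>>COC(=O)C[N-:1][N+:7]#[C:9]C(=O)OC.[N:5]#[N:6]`, and between which labelled atoms. A methyl ester group sits directly on C9, and N1 bears a methylene carbon that links it to a second methyl ester group. The step drawn here, read from left to right, is a loss of dinitrogen from a 2-substituted tetrazole to a nitrile imine. The reactant `COC(=O)C[n:1]1[n:5][n:6][c:9](C(=O)OC)[n:7]1` has a five-membered ring of four nitrogens and one carbon, running N1, N5, N6, C9, N7 and back to N1. The substituted nitrogen N1 has N5 and N7 as ring neighbours, and C9 has N6 and N7. Two bonds break: C9-N6 and N1-N5. Atoms N5 and N6 leave as the dinitrogen molecule `[N:5]#[N:6]`, with N5-N6 drawn as a triple bond. The other product `COC(=O)[C:9]#[N+:7][N-:1]CC(=O)OC` is an open chain: C9-N7 is drawn as a triple bond, N7 carries a formal positive charge and N1 a formal negative charge. In that chain C9 has two neighbours, N7 and the carbonyl carbon of its ester group, and N1 has two, N7 and the methylene carbon. Barriers are heights above the reactant at its lowest located minimum; every barrier here is an electronic energy at B3LYP-D3(BJ)/def2-SVP; the structures are the gas-phase ones throughout, and a solvent model is laid on them in single-point calculations. For this step a barrier of 39.4 kcal/mol in the gas phase stands beside one of 43.5 kcal/mol in a conductor-like polarizable continuum model of acetonitrile, a shift of +4.1 kcal/mol with the change of medium. Taking the 274 counted steps of the class together, the median shift of the barrier is +3.0 kcal/mol; eight of ten lie between +1.0 kcal/mol and +3.6 kcal/mol; this step belongs to those counted and lies above that span. As for a further step of this class, its barrier in the gas phase plus 3.0 kcal/mol stands for the one in the conductor-like model of acetonitrile, plus or minus 2.0 kcal/mol (so far does the span reach from its median); no error of a continuum model is in that margin, only the spread of the shift; with 2.0 kcal/mol of margin on 3.0 kcal/mol, eight cases of ten share the sign of the shift, while its size runs from +1.0 kcal/mol to +3.6 kcal/mol. For the step at hand, 39.4 kcal/mol plus 3.0 kcal/mol gives 42.4 kcal/mol; in the conductor-like model of acetonitrile the calculation finds 43.5 kcal/mol, so that 1.1 kcal/mol lies between the two, inside the margin; without the 3.0 kcal/mol of the rule the gap is 4.1 kcal/mol; the margin goes by the span's longer side, so a step past the end that lies nearer the median may still be inside it.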